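`Fc1ccccc1[C:3]#[N+:2][S-:8].CS[CH:9]=[CH2:4]>>CS[C@@H:9]1[C:3](c2ccccc2F)=[N:2][S:8][CH2:4]1`

`COC[C:3]#[N+:2][S-:8].CS[CH:9]=[CH2:4]>>COC[C:3]1=[N:2][S:8][CH2:4][C@@H:9]1SC`

Taken from left to right as drawn, the one reaction is a 1,3-dipolar cycloaddition of a nitrile sulfide to an alkene and so is the other.

The single change between the two members is the group on C3: a 2-fluorophenyl group in the 2-fluorophenyl member, a methoxymethyl group in the methoxymethyl member. On the left-hand side of each reaction stand two molecules. One is the nitrile sulfide, a chain of C3, N2 and S8 with a triple bond C3-N2, a formal positive charge on N2 and a formal negative charge on S8. The other, common to both members, is methyl vinyl sulfide, whose C9 bears the methylthio group and whose C4 is the terminal methylene carbon of the double bond C9-C4. On the right-hand side stands one molecule, a five-membered ring of C3, N2, S8, C4 and C9. Two bonds are new there, C3-C9 and S8-C4. None is gone: C9-C4 drops to a single bond, C3-N2 is a double bond on the right-hand side, and the formal charges are absent. The changed group is bonded directly to C3, an atom whose bonds change, on both sides. In the 2-fluorophenyl member a ring carbon makes that bond and the fluorine stands on the neighbouring ring carbon; in the methoxymethyl member a methylene carbon makes it, and the oxygen stands on that methylene carbon.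

Reaction energies are ranked with their signs, the more negative being the lower, and not ranked at 1.0 kcal/mol or less apart; the reaction energies compared are electronic ones, for the gas phase; the four numbers rest on the structures optimised at B3LYP-D3(BJ)/def2-SVP; a reaction energy is, for both members, the difference between the separate, relaxed molecules of the two sides, left-hand side subtracted from right-hand side. The 2-fluorophenyl member's reaction energy at B3LYP-D3(BJ)/def2-SVP amounts to -44.6 kcal/mol, the methoxymethyl member's to -46.9 kcal/mol, so that the methoxymethyl member lies 2.3 kcal/mol lower. At ωB97M-V/def2-TZVP the 2-fluorophenyl member shows a reaction energy of -51.3 kcal/mol, the methoxymethyl member one of -52.8 kcal/mol; the methoxymethyl member's reaction energy is the lower of the two, by 1.5 kcal/mol. The difference, the methoxymethyl member's reaction energy less the 2-fluorophenyl member's, is itself a reaction energy: that of a formal exchange, the methoxymethyl member's reaction run forwards and the 2-fluorophenyl member's run backwards. Between B3LYP-D3(BJ)/def2-SVP and ωB97M-V/def2-TZVP the shifts in reaction energy are -6.7 kcal/mol for the 2-fluorophenyl member, -5.9 kcal/mol for the methoxymethyl member; the difference reads -2.3 kcal/mol at B3LYP-D3(BJ)/def2-SVP and -1.5 kcal/mol at ωB97M-V/def2-TZVP and so changes by 0.8 kcal/mol. The count for this class covers 1,131 pairs built from 621 reactions: a pair's difference changes by a median of 0.5 kcal/mol, against 7.4 kcal/mol for a reaction energy alone, both as sizes; in eight pairs out of ten the change is 1.1 kcal/mol or less; for the 879 pairs that can be ranked at B3LYP-D3(BJ)/def2-SVP, the ranking at ωB97M-V/def2-TZVP is the same in 798, reversed in none and too close to call in 81; this pair is part of that count. Looking ahead to the next pair of this class, no correction is applied: the difference at B3LYP-D3(BJ)/def2-SVP is taken over at ωB97M-V/def2-TZVP, and eight times out of ten that misses by 1.1 kcal/mol or less; the lower member stays the lower in 798 of 879 pairs that can be ranked; for a single reaction energy the median shift is 7.4 kcal/mol, two times the difference's 0.5 kcal/mol or more; the accuracy of either level is not what these counts test. Carried over unchanged, this pair's difference would be off by 0.8 kcal/mol, within the 1.1 kcal/mol allowed; the methoxymethyl member stays the lower member, at B3LYP-D3(BJ)/def2-SVP and at ωB97M-V/def2-TZVP.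

How often such an estimate holds was counted on some computed cases of the class; for further cases it may hold less often.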